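How far apart do the two barriers of one saddle point lie for a reaction like this one, and what margin do I keep on the next reaction?

The ring of atoms in which the bonds change is a ring of five atoms at the saddle point of this reaction: `[CH:4]#[N+:9][NH-:1].C1CC([CH:6]=[CH2:5])C1>>C1CC([C@@H:6]2[NH:1][N:9]=[CH:4][CH2:5]2)C1`. As drawn, from left to right, this step is a 1,3-dipolar cycloaddition of a nitrile imine to an alkene. Going round that ring, its members are C4, N9, N1, C6 and C5.

Take the left-hand molecule, `[CH:4]#[N+:9][NH-:1]`, which is a chain of three heavy atoms. C4 bears one hydrogen and is joined to N9 by a triple bond. N9 bears a formal positive charge and no hydrogen, and a single bond joins it to N1. N1 bears one hydrogen and a formal negative charge, so the chain as a whole is neutral.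

Its partner, `C1CC([CH:6]=[CH2:5])C1`, has a double bond between C5 and C6. C5 is the methylene end of the alkene. C6 bears one hydrogen and a cyclobutane ring, a saturated ring of four carbons, and none of that ring's bonds is among those that change.

Two bonds form. The new bond C4-C5 forms between the carbon end of the chain and the methylene end of the alkene. The new bond N1-C6 forms between the nitrogen end of the chain and the carbon that bears the cyclobutane ring. C4-N9 drops to a double bond. C5-C6 drops to a single bond. N9-N1 is drawn single on both sides.

The product, `C1CC([C@@H:6]2[NH:1][N:9]=[CH:4][CH2:5]2)C1`, is neutral and has a new ring of five atoms, closed by those two new bonds, and C6 is now a stereocentre, drawn with one configuration.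

Both barriers count from the separated molecules, at B3LYP-D3(BJ)/def2-SVP, with geometries and harmonic frequencies of that level, as ideal gases at 298.15 K and 1 atm each; in this class two molecules meet at the saddle point. The Gibbs free energy of activation is the electronic barrier plus the changes in zero-point energy and thermal enthalpy, plus the entropy term, which is minus the temperature times the change in entropy. A correction of +12.7 kcal/mol leads from 3.6 kcal/mol in electronic energy to 16.3 kcal/mol in free energy. The entropy term alone comes to +12.0 kcal/mol: at the saddle point two molecules move as one unit, and free motion has turned into vibration. Four in five of 176 counted reactions of the class show a correction from +12.5 kcal/mol to +14.3 kcal/mol, median +13.2 kcal/mol; here it lies inside that range. For a further reaction of the class: its electronic barrier plus 13.2 kcal/mol, margin 1.1 kcal/mol: enough in at least four of five counted reactions. This reaction's own sum, 16.8 kcal/mol, misses the computed 16.3 kcal/mol by 0.5 kcal/mol: inside the margin.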